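Bonds first, in this cobalt carbonyl hydride holding an alkene side-on:

`[CoH:5]<-1(<-[CH2:4]=[CH:2]1CC[C@@]1(C(=O)Nc2ccccc2[C@@H]1OC)CCC=C)(<-[C-:1]#[O+])(<-[C-]#[O+])<-[C-]#[O+]>>[Co:5](<-[C-:1]#[O+])(<-[C-]#[O+])([CH2:4][CH2:2]CC[C@]1([C@@H](OC)c2c(cccc2)NC1=O)CCC=C)<-[C-]#[O+]`

C2-H5 forms, and Co5-H5 and Co5-C2 pass into an agostic contact. What happens here is a hydride shift from cobalt to the inner carbon of a bound alkene. Arrows mark ligand atoms that lend electrons to the metal, and arrows from neighbouring carbons stand for one side-on hold. The ligands on Co5 at the start include three carbon monoxide ligands. The origin of both geometries and energies is the neural network potential OrbMol v2; OrbMol v2 imitates ωB97M-V/def2-TZVPD, and a small network taught at this level on like steps corrected both geometries and energies. Also on the metal sit the hydride H5 and the alkene C2-C4, and C2 carries a chain running to a lactam fused to a benzene ring. The quaternary carbon of that lactam bears a butenyl arm, and the neighbouring ring carbon bears a methoxy group.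

The forecaster was given the drawing, the kind of step, the method and a note on the starting form, and no number. The forecaster read the metal as a full, electron-saturated centre and judged the lactam-bearing chain on C2 too remote to cost much, though it reasoned that the chain favoured keeping the substituted carbon away from the carbonyls. It expected the alkene to turn until C2-C4 lay coplanar with Co5-H5 before any transfer, and it judged that turn cheap, the strongly accepting carbonyls having already left little back-donation to lose. It reasoned that the transfer itself was intrinsically easy, hydrogen having a nondirectional orbital and the Co5-H5 bond being fairly weak and polarised, but it noted that delivery to the substituted carbon C2 was somewhat harder than delivery to a terminal carbon. It also expected the agostic contact of the new carbon-hydrogen bond to offset part of the cost of opening a site on the metal. Adding these up, it settled on a moderate barrier. It pictured the saddle point as early to middling and agostic-like, with H5 still firmly held by cobalt, Co5-H5 stretched only a little and C2-H5 still long, well short of a finished bond.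

Gas-phase electronic energy is meant, counted from the first minimum. The computation finds a 7.8 kcal/mol barrier. The barrier belongs to one initial conformer. For the barrier the guess was 10.0 kcal/mol, 2.2 kcal/mol too high. The end minus the start comes to -0.9 kcal/mol, and the two count as level.

Now the geometry. At the top C2-H5 is 1.70 Å, at the finish 1.17 Å. For C2-H5 at the saddle point the guess, 1.70 Å, equals what was computed. Co5-H5 passes from 1.47 Å at the outset to 1.49 Å at the top and to 1.73 Å at the finish. The forecast of 1.53 Å for Co5-H5 at the saddle came out 0.04 Å too long. At the outset Co5-C2 is 2.10 Å, at the top 2.14 Å, at the finish 2.22 Å. C2-C4 is 1.39 Å at the outset, 1.40 Å at the top and 1.50 Å at the finish. Co5-C4 is 2.06 Å at the top and 1.97 Å at the finish. Co5-C1 stands at 1.79 Å at the top, against 1.83 Å at the outset and 1.77 Å at the finish. The angle C4-Co5-H5 is 86° at the top. The alkene starts turned across the bond from Co5 to H5 and has not fully lined up at the saddle point. At the start C1 stands opposite H5 on Co5, and at the end it stands beside H5. At the end H5 and C2 are held by Co5 in an agostic contact, which the drawing omits.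

Caveats to keep in mind. The complex was treated as a singlet at all three points. The electronic energies contain no zero-point energy, while a hydrogen moves in this step. Forms with the ligands rearranged were not computed. No other reactive group of the molecule was tried. The calculation did not choose which carbon ends on cobalt; the drawing set it.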